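The bonds that have to change all stand in what we write on the board: `N#C[C:6]1=[CH:5][CH:2]=[CH:1]C1.c1coc([CH:4]=[S:7])n1>>N#C[C@@:6]12C[C@@H:1]([CH:2]=[CH:5]1)[C@@H:4](c1ncco1)[S:7]2`. C1-C4 forms and C6-S7 forms, and those are the two new bonds. C4-S7 drops to a single bond. C1-C2 drops to a single bond, C5-C6 drops to a single bond, and C2-C5 rises to a double bond. C6 carries the cyano group, C4 carries the oxazole ring, and a ring methylene links C1 to C6 in the five-membered ring of the diene.

The step drawn here, read from left to right, is a hetero-Diels-Alder reaction of a diene with a thiocarbonyl compound.

At the saddle point the reacting atoms form a ring of six atoms, and the transition state is endo. We take that saddle point and the minima on both sides as optimised at B3LYP-D3(BJ)/def2-SVP, and each other level on our board is a single point on those geometries. Two questions stand open. How high is the barrier at each level? What does the reaction energy come to at each level?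

The level is B3LYP-D3(BJ)/def2-SVP in the gas phase, the energies are given in electronic energy and a barrier is counted from the separated molecules, unless something else is named. We start where the geometries were found, with a barrier that comes to 2.8 kcal/mol in electronic energy above the separated molecules at B3LYP-D3(BJ)/def2-SVP in the gas phase. For the step as a whole we write down a reaction energy that comes to -20.6 kcal/mol in electronic energy between the separate, relaxed molecules of the two sides at B3LYP-D3(BJ)/def2-SVP in the gas phase.

Now the single points, one functional after another, one basis set at a time. The next entry on the board is a barrier that comes to 14.2 kcal/mol in electronic energy above the separated molecules at B3LYP/6-31G(d)//B3LYP-D3(BJ)/def2-SVP in the gas phase. Beside it goes a reaction energy that comes to -9.3 kcal/mol in electronic energy between the separate, relaxed molecules of the two sides at B3LYP/6-31G(d)//B3LYP-D3(BJ)/def2-SVP in the gas phase. From B3LYP-D3(BJ)/def2-SVP to B3LYP/6-31G(d)//B3LYP-D3(BJ)/def2-SVP the barrier, counted from the separated molecules, rises by 11.4 kcal/mol; both barriers are in electronic energy in the gas phase.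

We keep that basis set and add the dispersion term to the name of the level, which brings a barrier that comes to 3.6 kcal/mol in electronic energy above the separated molecules at B3LYP-D3(BJ)/6-31G(d)//B3LYP-D3(BJ)/def2-SVP in the gas phase. The step as a whole now shows a reaction energy that comes to -19.5 kcal/mol in electronic energy between the separate, relaxed molecules of the two sides at B3LYP-D3(BJ)/6-31G(d)//B3LYP-D3(BJ)/def2-SVP in the gas phase. From B3LYP-D3(BJ)/def2-SVP to B3LYP-D3(BJ)/6-31G(d)//B3LYP-D3(BJ)/def2-SVP the barrier, counted from the separated molecules, moves by 0.8 kcal/mol: the two values count as about the same; both barriers are in electronic energy in the gas phase.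

Another functional on that basis set gives a barrier that comes to 4.3 kcal/mol in electronic energy above the separated molecules at M06-2X/6-31G(d)//B3LYP-D3(BJ)/def2-SVP in the gas phase. Its partner entry is a reaction energy that comes to -26.6 kcal/mol in electronic energy between the separate, relaxed molecules of the two sides at M06-2X/6-31G(d)//B3LYP-D3(BJ)/def2-SVP in the gas phase. From B3LYP-D3(BJ)/def2-SVP to M06-2X/6-31G(d)//B3LYP-D3(BJ)/def2-SVP the barrier, counted from the separated molecules, rises by 1.5 kcal/mol; both barriers are in electronic energy in the gas phase.

We stay with that functional and change the basis set, and the board receives a barrier that comes to 6.4 kcal/mol in electronic energy above the separated molecules at M06-2X/def2-TZVP//B3LYP-D3(BJ)/def2-SVP in the gas phase. Under it we note a reaction energy that comes to -23.4 kcal/mol in electronic energy between the separate, relaxed molecules of the two sides at M06-2X/def2-TZVP//B3LYP-D3(BJ)/def2-SVP in the gas phase. From B3LYP-D3(BJ)/def2-SVP to M06-2X/def2-TZVP//B3LYP-D3(BJ)/def2-SVP the barrier, counted from the separated molecules, rises by 3.6 kcal/mol; both barriers are in electronic energy in the gas phase.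

One functional remains, on that same basis set, with a barrier that comes to 6.0 kcal/mol in electronic energy above the separated molecules at ωB97M-V/def2-TZVP//B3LYP-D3(BJ)/def2-SVP in the gas phase. The step as a whole has a reaction energy that comes to -27.1 kcal/mol in electronic energy between the separate, relaxed molecules of the two sides at ωB97M-V/def2-TZVP//B3LYP-D3(BJ)/def2-SVP in the gas phase. From B3LYP-D3(BJ)/def2-SVP to ωB97M-V/def2-TZVP//B3LYP-D3(BJ)/def2-SVP the barrier, counted from the separated molecules, rises by 3.2 kcal/mol; both barriers are in electronic energy in the gas phase.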